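Let us begin with what the board shows. On the left we draw `Cl[C:9]#[N+:4][O-:7]`: C9 carries the chlorine and is triply bonded to N4, and N4, with its formal positive charge, carries O7, with its formal negative charge. Its partner is `O=C1CCC[CH:1]=[C:6]1F`, a six-membered ring. C1 and C6 share the ring's double bond. C6 carries the fluorine and stands next to the carbonyl carbon. C1 carries a hydrogen and is joined to a ring methylene.

We have two ends on the chain, C9 and O7, and two ring carbons to receive them, which gives us two ways to pair them. On path 1, C9-C1 forms and O7-C6 forms: `Cl[C:9]#[N+:4][O-:7].O=C1CCC[CH:1]=[C:6]1F>>O=C1CCC[C@H:1]2[C:9](Cl)=[N:4][O:7][C@@:6]12F`. On path 2, C9-C6 forms and O7-C1 forms: `Cl[C:9]#[N+:4][O-:7].O=C1CCC[CH:1]=[C:6]1F>>O=C1CCC[C@H:1]2[O:7][N:4]=[C:9](Cl)[C@@:6]12F`. On either path C1-C6 drops to a single bond, C9-N4 drops to a double bond, and the reacting atoms form a ring of five atoms at the transition state.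

What should we look for, going on the structures alone? The forecaster reasoned that the chlorine would make the dipole strongly electrophilic. It reasoned that the main orbital interaction should run from the filled orbital of the alkene into an empty orbital concentrated on C9. The filled orbital of an enone should have its larger lobe on C1, and C9 should therefore bond to C1. The forecaster argued that the chlorine-bearing end should approach the methine C1 and that the small oxygen end should bond to C6 more easily. The forecaster thought that path 2 would put the oxygen on the carbon least able to stabilize developing positive character. The forecaster expected that path 1 would have the lower barrier.

What follows is electronic energy at ωB97M-V/def2-TZVP on geometries from B3LYP-D3(BJ)/def2-SVP in the gas phase wherever nothing else is named, with each barrier counted from the separated molecules. On the two barriers, the blind forecast that path 1 would have the lower barrier does not hold: the barrier in electronic energy above the separated molecules at ωB97M-V/def2-TZVP//B3LYP-D3(BJ)/def2-SVP in the gas phase on path 2, 8.7 kcal/mol, and that on path 1, 8.6 kcal/mol, are about the same.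

Now we follow each path to its transition state. Path 1 shows 2.23 Å for C9-C1 and 2.53 Å for O7-C6 at the transition state of path 1. Path 2 shows 2.27 Å for C9-C6 and 2.27 Å for O7-C1 at the transition state of path 2.

We need a yardstick for the next question: bond orders are Wiberg bond orders in the IAO basis, at B3LYP-D3(BJ)/def2-SVP. How far have the forming bonds come? For path 1, on average the two forming bonds stand at 20% of their change in bond order at the transition state of path 1. For path 2, on average the two forming bonds stand at 25% of their change in bond order at the transition state of path 2.

We return now to the gap between the two barriers: the barrier in electronic energy above the separated molecules at ωB97M-V/def2-TZVP//B3LYP-D3(BJ)/def2-SVP in the gas phase of path 1 and that of path 2 lie 0.1 kcal/mol apart, which counts as about the same. Path 1 and path 2 lie too close to name a winner.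

Turning to the saddle points themselves, the transition state is early in both paths. We can also ask about the balance between the two forming bonds: the synchronicity at the transition state of path 2, 0.99, is larger than that at the transition state of path 1, 0.67.

What about the products on the far side of each saddle point? The reaction energy in electronic energy between the separate, relaxed molecules of the two sides at ωB97M-V/def2-TZVP//B3LYP-D3(BJ)/def2-SVP in the gas phase on path 1, -62.5 kcal/mol, is lower than that on path 2, -55.0 kcal/mol.

Last, we look at the barriers once more with the method that supplied our geometries: the barrier in electronic energy above the separated molecules at B3LYP-D3(BJ)/def2-SVP in the gas phase on path 1, 2.9 kcal/mol, is lower than that on path 2, 4.3 kcal/mol.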